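`CC(C)[C@H:4]([CH:2]=[CH2:3])[N+:7](C)(C)[O-:5]>>CC(C)/[CH:4]=[CH:2]/[CH2:3][O:5][N:7](C)C`

`CC(C)C[C@H:4]([CH:2]=[CH2:3])[N+:7](C)(C)[O-:5]>>CC(C)C/[CH:4]=[CH:2]/[CH2:3][O:5][N:7](C)C`

One class holds both reactions shown: taken from left to right as drawn, either one is a [2,3]-Meisenheimer rearrangement of an allylic amine oxide.

What stays the same in the isopropyl member and the isobutyl member is the group of atoms whose bonds change: C2, C3, C4, O5 and N7. On the left-hand side of each reaction stands an amine oxide. There, N7 has a formal positive charge and is bonded to two methyl groups, to C4 and to O5, which has a formal negative charge; C4 also bears the vinyl unit made up of C2 and C3. On the right-hand side stands an open-chain molecule with no formal charges, in which the dimethylamino nitrogen N7 is bonded to O5, O5 to the methylene carbon C3, and C3 to the alkene carbon C2. C3-O5 forms and C4-N7 breaks. C3-C2 drops to a single bond, and C2-C4 rises to a double bond. The one group that is changed stands on C4: isopropyl in the isopropyl member, isobutyl in the isobutyl member. On both sides it sits on C4 itself, an atom whose bonds change. In the isopropyl member, the branching carbon of the group is bonded to C4; in the isobutyl member, a methylene carbon stands between C4 and the branching carbon.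

Two reaction energies within 1.0 kcal/mol of each other are too close to call; otherwise the more negative one is named as the lower; the structures of reactants and products were optimised once, at B3LYP-D3(BJ)/def2-SVP, and their harmonic frequencies come from that level too; neither the level nor the medium changes: each number is a reaction energy at B3LYP-D3(BJ)/def2-SVP in the gas phase; either member's reaction energy is a difference between the reactant and the product, each at its lowest located minimum: right-hand side less left-hand side; in the free energies the temperature is 298.15 K and each molecule is an ideal gas at 1 atm. The isopropyl member's reaction energy in electronic energy amounts to -17.4 kcal/mol, the isobutyl member's to -17.1 kcal/mol; the two differ by 0.3 kcal/mol: too close to call. In free energy the isopropyl member shows a reaction energy of -19.9 kcal/mol, the isobutyl member one of -18.8 kcal/mol; the two differ by 1.1 kcal/mol, with the isopropyl member the lower. Subtracting the isopropyl member's reaction energy from the isobutyl member's gives the energy of a formal exchange: the isobutyl member's reaction forwards, the isopropyl member's backwards. As the kind of energy changes, the isopropyl member's reaction energy shifts by -2.5 kcal/mol, the isobutyl member's by -1.7 kcal/mol; the difference was +0.3 kcal/mol and becomes +1.1 kcal/mol: a change of 0.8 kcal/mol. In this class, where 128 pairs of 81 reactions are counted, by size, reaction energies shift by 1.8 kcal/mol in the median and differences change by 0.4 kcal/mol; eight in ten differences change by no more than 0.8 kcal/mol; a lower member is named in electronic energy in 81 pairs; in free energy that member stays lower in 70, gives way in none, and the call is too close in 11; the pairs counted for the class include this pair. If a pair is a new one of this class, the difference in free energy can be put equal to the one in electronic energy, a rule that is off by 0.8 kcal/mol or less eight times out of ten; in 70 of the 81 ranked pairs the lower member stays the same; for a single reaction energy the median shift is 1.8 kcal/mol: at least twice a difference's 0.4 kcal/mol; the counts compare one setting with the other and give no verdict on the harmonic treatment. Carried over unchanged, this pair's difference would be off by 0.8 kcal/mol, within the 0.8 kcal/mol allowed; in electronic energy no lower member can be named, while in free energy the isopropyl member lies lower.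

How often such an estimate holds was counted on some computed cases of the class; for further cases it may hold less often.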